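What is the barrier of the step `C[C:6]#[C:4]C.c1ccc2c(c1)O[B:9]([Cl:3])O2>>C/[C:6](=[C:4](\C)[Cl:3])[B:9]1Oc2ccccc2O1`, where does it stand among the steps of its class, and what does it say for a next step of that class? In the alkyne `C[C:6]#[C:4]C`, each of the triple-bonded carbons, C4 and C6, carries one methyl group. In the boron compound `[Cl:3][B:9]1Oc2ccccc2O1`, B9 carries Cl3 outside a five-membered ring and is bonded to two ring oxygens, and these oxygens sit on neighbouring carbons of a benzene ring. The step drawn here, read from left to right, is a haloboration of an alkyne, boron and the halogen adding to one side over four centres. As drawn, C6-B9 forms, C4-Cl3 forms and B9-Cl3 breaks. C6-C4 is a triple bond in the alkyne and a double bond in the product. In the product, C6 bears boron beside its methyl group and C4 bears chlorine beside its methyl group, with B9 and Cl3 cis across that double bond. The geometries come from B3LYP-D3(BJ)/def2-SVP; the barriers, electronic energies in the gas phase, count from the separated molecules. 28.3 kcal/mol at B3LYP/def2-SVP, 20.8 kcal/mol at B3LYP-D3(BJ)/def2-SVP: this step's barrier moves by -7.5 kcal/mol between the two. Of its class 87 steps are computed alike: for them that move has a median of -8.4 kcal/mol, and eight of ten lie between -11.2 kcal/mol and -6.3 kcal/mol: this step lies inside that span. The B3LYP-D3(BJ)/def2-SVP barrier of a next step computed alike is estimated from its B3LYP/def2-SVP barrier by adding the class's median, and 2.8 kcal/mol is the allowance: of the steps counted, eight of ten or more bear that out. Left as it stands, this step's 28.3 kcal/mol at B3LYP/def2-SVP lies 7.5 kcal/mol from its barrier at B3LYP-D3(BJ)/def2-SVP; after the median is added the sum, 19.9 kcal/mol, stands 0.9 kcal/mol away, within the allowance. This step is one of the 87 steps counted.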